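Start with the bonds that have to be made and broken, and read them off the reaction as drawn, `CCOC(=O)C[C:5]#[CH:1].C[BH:4]C>>CCOC(=O)C/[CH:5]=[CH:1]/[B:4](C)C`: C1-B4 and C5-H4 are the two new bonds, and B4-H4 is the bond that is lost. What are the molecules behind those labels? On the left you have `C#CCC(=O)OCC`, an ethyl ester with a terminal alkyne at the other end of its chain, and `C[BH:4]C`, dimethylborane, in which boron B4 carries two methyl groups and the hydrogen H4. On the right you have `CCOC(=O)C/C=C/B(C)C`, an alkenyl borane that still carries the ethyl ester.

The step drawn here, read from left to right, is a hydroboration of an alkyne by a free monomeric borane, boron and hydrogen adding to one side over four centres.

Now take the reacting atoms one at a time. What sits on C1? C1 is the end carbon of the alkyne: it carries one hydrogen and is joined to C5 by the triple bond, and it bears no carbon group of its own. And on C5? C5 carries no hydrogen in the alkyne. Its one substituent is a methylene group, and that methylene joins it to the carbonyl carbon of the ester group, so one carbon stands between C5 and the ester. What does boron bring? The two methyl groups on B4 stay on it from one side of the reaction to the other, and H4 is the one atom that changes partner, from B4 to C5. Where does everything end up? In the product C1 carries B4 and its own hydrogen, while C5 carries the former H4 and the methylene group. The triple bond C1-C5 of the alkyne is drawn as a double bond in the product. B4 has three neighbours on both sides of the reaction: two methyl carbons and H4 on the left, two methyl carbons and C1 on the right. The methylene group, the ester group and its ethyl group are drawn alike on both sides.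

Energies are electronic, at B3LYP-D3(BJ)/def2-SVP in the gas phase, counted from the complex of the two partners; how far a bond has come means the share made of its change in Wiberg bond order between the path's two ends. 6.4 kcal/mol up to the saddle point, -49.4 kcal/mol from end to end of the path. At the saddle point C1-B4 measures 1.76 Å (bond order 0.56), C5-H4 measures 1.85 Å (bond order 0.12) and B4-H4 measures 1.25 Å (bond order 0.76). On the mean the three forming and breaking bonds have come 28% of their way at the saddle point; the 92 steps of its class computed alike show a median of 28%, eight of ten between 21% and 34%: this step lies inside that span. Halved at the median of their reaction energies, -48.9 kcal/mol, these steps show a median of 26% at the saddle points of the more downhill half and of 29% in the other half: 3 points apart, the more downhill half the less far along, but step by step the tie is weak (a correlation of +0.27 between reaction energy and progress; under +0.50): in this class the two halves do not part clearly; this step is of the more downhill half. Beside two other classes computed alike, from the most downhill on, each with its median reaction energy and the median of how far the bonds have come at its saddle points: this step's class, 92 steps: -48.9 kcal/mol, 28%; a 1,3-dipolar cycloaddition of an azide to an alkene, 507 steps: -20.3 kcal/mol, 35%; a [2,3]-sigmatropic rearrangement of a propargylic sulfenate to an allenyl sulfoxide, 78 steps: +4.1 kcal/mol, 50%. A next step of this step's class has 7 points to allow for around the class's median: eight of ten or more of its steps keep within that. At the more reliable ωB97M-V/def2-TZVP the median reaction energy for the [2,3]-sigmatropic rearrangement of a propargylic sulfenate to an allenyl sulfoxide would be about -4 kcal/mol in place of +4.1 kcal/mol, so over half of the steps counted for it are downhill, not uphill.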